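Given `O=Cc1cccc([C:2]#[N+:7][S-:6])c1.[CH:4]#[CH:5]>>O=Cc1cccc(-[c:2]2[n:7][s:6][cH:5][cH:4]2)c1`, which bonds change in this step, and how high is its barrier?

In `O=Cc1cccc([C:2]#[N+:7][S-:6])c1`, C2 carries a benzene ring, and an aldehyde group stands on that ring meta to C2. None of the atoms of the aldehyde group bears a label, and none is bonded to a labelled atom. C2 is joined by a triple bond to N7, which carries a formal positive charge. N7 is joined to S6, which carries a formal negative charge and has no other neighbour. The molecule is a nitrile sulfide, and C2 and S6 are the two ends of its three-atom unit. In `[CH:4]#[CH:5]`, C4 and C5 are joined by a triple bond and each carries one hydrogen, so the two ends of the alkyne are alike as drawn. Apart from hydrogen, the aryl group on C2 is the one substituent on any of these atoms.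

The ends of the three-atom unit meet the ends of the alkyne: C2-C4 forms and S6-C5 forms, in the same step. The ring in `O=Cc1cccc(-[c:2]2[cH:4][cH:5][s:6][n:7]2)c1` has five atoms: C2, N7, S6, C5 and C4. It is an isothiazole, with the aryl group on C2 and one hydrogen each on C4 and C5. Counting neighbours gives the same account. C2 has two in the reactant, the ring carbon and N7, and three in the product, with C4 added. S6 has one in the reactant and two in the product, N7 and C5. N7 and S6 stay bonded to each other and carry no formal charge in the product. The aldehyde group stands unchanged at its ring position.

Each number in a solvent rests on single points at the gas-phase geometries, in electronic energy at B3LYP-D3(BJ)/def2-SVP, and is set against the gas phase; the barrier is counted from the complex of the two partners; up to 0.5 kcal/mol counts as about the same. The calculation gives a barrier of 12.6 kcal/mol in the gas phase. In acetonitrile the conductor-like model raises the barrier by 0.2 kcal/mol and SMD lowers it by 0.1 kcal/mol: both count as about the same as in the gas phase. In toluene the conductor-like model raises the barrier by 0.1 kcal/mol and SMD raises it by 0.1 kcal/mol: both count as about the same as in the gas phase. Acetonitrile and toluene leave the barrier about where the other does, 0.1 kcal/mol apart, both in the conductor-like model. By charge is meant the IAO charge. The labelled atoms as drawn are C2, N7 and S6 of the three-atom unit and the alkyne carbons C4 and C5; C2-C4 and S6-C5 form at them, and C2-N7 and C4-C5 are the two triple bonds that become ring bonds. The labelled atoms bear about as much charge, whatever its sign, at the transition state as at the reactant end of the path. Of every 100 steps computed alike whose labelled atoms bear about as much charge, signs aside, at the transition state, acetonitrile in the conductor-like model lowers the barrier in 47, leaves it about the same in 35 and raises it in 18: this step is one of the 35 with about the same barrier; in SMD acetonitrile leaves this step's barrier about the same.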